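`CC(C)[C@:3](C)([CH3:1])[Se@@:7](C)=[O:6]`

What sits at the reacting atoms? C3 carries an isopropyl group, a methyl group, the methyl carbon C1, which bears H1, and the selenium atom Se7, and Se7 carries a methyl group and the oxygen O6, drawn doubly bonded, in `CC(C)[C@:3](C)([CH3:1])[Se@@:7](C)=[O:6]>>CC(C)[C:3](C)=[CH2:1].C[Se:7][OH:6]`. The step drawn here, read from left to right, is a selenoxide syn elimination.

Which molecule is which? The reactant `CC(C)C(C)(C)[Se@@](C)=O` is the selenoxide. One product, `[CH2:1]=[C:3](C)C(C)C`, is an alkene with its methylene end at C1 and an isopropyl group and a methyl group on C3; the other, `C[Se:7][OH:6]`, has Se7 bound to a methyl group and to O6, and O6 bears the former H1.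

Which bonds change? The H1-C1 bond breaks and the H1-O6 bond forms; the C3-Se7 bond breaks as well, Se7-O6 drops to a single bond, and C1-C3 rises to a double bond.

Barriers are told in electronic energy, at B3LYP-D3(BJ)/def2-SVP; no structure was relaxed in a solvent model: each such model acts on the gas-phase geometries as they are; as its zero a barrier has the reactant at its lowest located minimum. This step has a barrier of 16.4 kcal/mol in the gas phase and one of 17.6 kcal/mol in a conductor-like polarizable continuum model of toluene; the shift with the change of medium is +1.2 kcal/mol. In the class as counted, 134 steps, the shifts centre on a median of +1.1 kcal/mol, with eight of ten inside +0.4 kcal/mol to +1.5 kcal/mol; this step belongs to those counted and lies within that span. If a further step of this class is in question, add 1.1 kcal/mol to the value in the gas phase, and the result estimates that step's barrier in the conductor-like model of toluene, plus or minus 0.7 kcal/mol, the span's greatest distance from the median; no error of a continuum model is in that margin, only the spread of the shift; with 0.7 kcal/mol of margin on 1.1 kcal/mol, eight cases of ten share the sign of the shift, while its size runs from +0.4 kcal/mol to +1.5 kcal/mol. With this step's own numbers the rule reads 16.4 kcal/mol plus 1.1 kcal/mol, or 17.5 kcal/mol, while the conductor-like model of toluene gives 17.6 kcal/mol, a distance of 0.1 kcal/mol, inside the margin; had nothing been added, 1.2 kcal/mol would lie between the two. On the same geometries the more reliable ωB97M-V/def2-TZVP gives this step a gas-phase barrier of 24.4 kcal/mol.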